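`C1CC1[C:8]([CH:7]=[CH2:2])=[CH2:6].O=C[C:4](F)=[CH2:1]`

Start with the ring of six reacting atoms: C2, C7, C8, C6, C4 and C1. The reaction as drawn is `C1CC1[C:8]([CH:7]=[CH2:2])=[CH2:6].O=C[C:4](F)=[CH2:1]>>O=C[C@:4]1(F)[CH2:6][C:8](C2CC2)=[CH:7][CH2:2][CH2:1]1`. The first molecule is an open-chain diene, its four carbons in a row running C2, C7, C8, C6, with methylene ends at C2 and C6. A cyclopropyl group sits on C8, an inner diene carbon right next to C6, and C7 carries hydrogen. The second molecule is a small alkene with C1 as its methylene end, while C4 carries a fluorine and a formyl group. Worth noting for my own use: the end next to the cyclopropyl carbon meets the carbon with fluorine and formyl, and the two methylene ends meet each other. The new bonds C2-C1 and C6-C4 form and join the two molecules; C2-C7, C8-C6 and C1-C4 each drop to a single bond, and C7-C8 rises to a double bond. New in the product is a ring of six carbons, where C4 bears fluorine, formyl, C1 and C6 as the one stereocentre drawn. The transition state is endo, with formyl as the reference group, and s-cis.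

This reaction's class has a card (a summary in numbers, counted over reactions of one class), which rests on 32 reactions of our own computing; each is, as drawn, a Diels-Alder reaction; they all pair itaconic anhydride with a 1-substituted or 2-substituted open-chain diene, or a monosubstituted or 1,1-disubstituted alkene with a 2-substituted one; of each the card counts the path that puts the dienophile's carbonyl group on its double bond endo (under the diene, towards its two inner carbons) and places the carbon that bears it 1,3 to the diene's substituted carbon on the new ring. Energies are electronic energies at ωB97M-V/def2-TZVP//B3LYP-D3(BJ)/def2-SVP in the gas phase; a barrier counts from the separated molecules. With 17.0 kcal/mol as their median, eight of ten of the card's barriers fall between 14.7 kcal/mol and 19.2 kcal/mol. On its own members, one left out at a time, the card's estimate errs by 1.8 kcal/mol on the mean and stays within two kcal/mol for 59% of them. The other members' median gives this reaction 17.3 kcal/mol. This reaction's barrier from the calculation itself is 16.3 kcal/mol. That lies inside the span of the card's middle eight tenths. The estimate came out 1.0 kcal/mol too high, a miss smaller than the card's mean error of 1.8 kcal/mol. The card tells the two forming bonds by their length: in each of its reactions the shorter one and the longer one; at the saddle point, eight of ten of the card's reactions show the shorter forming bond (C2-C1 here) at 2.03 Å to 2.13 Å; estimate 2.09 Å, calculation 2.05 Å; eight of ten of the card's reactions show the longer forming bond (C6-C4 here) at 2.41 Å to 2.57 Å; estimate 2.48 Å, calculation 2.54 Å.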